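Take the structures as drawn, `c1ccc([N-:6][N+:2]#[CH:9])cc1.[CH2:1]=[O:4]>>c1ccc([N:6]2[N:2]=[CH:9][O:4][CH2:1]2)cc1`: a phenyl ring sits on N6, which carries the formal negative charge, N2 beside it carries the formal positive charge, and C9 at the other end bears one hydrogen. The partner has two hydrogens on C1 and nothing on O4 but that carbon. Two bonds form, C9-O4 and N6-C1, and the product holds a five-membered ring. The O4-C1 double bond drops to a single bond, and the N2-C9 triple bond drops to a double bond.

The step drawn here, read from left to right, is a 1,3-dipolar cycloaddition of a nitrile imine to a carbonyl group.

What has to be known here? How high does the saddle point stand above the starting molecules, and does that height stay one number when the energy is counted in another way? A sceptic asks for the convention at the outset: what follows is electronic energy at ωB97M-V/def2-TZVP on geometries from B3LYP-D3(BJ)/def2-SVP in the gas phase wherever nothing else is named, with each barrier counted from the separated molecules.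

On that footing the calculation finds a barrier in electronic energy above the separated molecules at ωB97M-V/def2-TZVP//B3LYP-D3(BJ)/def2-SVP in the gas phase that comes to 4.2 kcal/mol. Does that figure stay put once zero-point energy enters? With it included, the same saddle point has a barrier in electronic energy with zero-point energy above the separated molecules at ωB97M-V/def2-TZVP//B3LYP-D3(BJ)/def2-SVP in the gas phase that comes to 6.1 kcal/mol. What about the thermal terms? Enthalpy is the next kind to ask for, and the step carries a barrier in enthalpy above the separated molecules at ωB97M-V/def2-TZVP//B3LYP-D3(BJ)/def2-SVP in the gas phase that comes to 5.3 kcal/mol.

What does free energy say? In the harmonic treatment the saddle point stands at a barrier in free energy (harmonic, 1 atm) above the separated molecules at ωB97M-V/def2-TZVP//B3LYP-D3(BJ)/def2-SVP in the gas phase that comes to 16.6 kcal/mol. How much hangs on the handling of the low modes? Treating those modes after Grimme, the calculation arrives at a barrier in free energy (low modes after Grimme, 1 atm) above the separated molecules at ωB97M-V/def2-TZVP//B3LYP-D3(BJ)/def2-SVP in the gas phase that comes to 17.2 kcal/mol.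

One choice remains open, the standard state. A standard state fixes the reference at which the free energy of each species is quoted, and for a dissolved species that reference is a concentration. With a concentration as the reference, the harmonic treatment brings a barrier in free energy (harmonic, 1 M) above the separated molecules at ωB97M-V/def2-TZVP//B3LYP-D3(BJ)/def2-SVP in the gas phase that comes to 14.7 kcal/mol. On the same reference, the treatment after Grimme brings a barrier in free energy (low modes after Grimme, 1 M) above the separated molecules at ωB97M-V/def2-TZVP//B3LYP-D3(BJ)/def2-SVP in the gas phase that comes to 15.3 kcal/mol.

Where does the step lead? The ring closure has a -55.4 kcal/mol reaction energy in electronic energy between the minima at the two ends of the path at ωB97M-V/def2-TZVP//B3LYP-D3(BJ)/def2-SVP in the gas phase. The geometry method finds a -49.4 kcal/mol reaction energy in electronic energy between the minima at the two ends of the path at B3LYP-D3(BJ)/def2-SVP in the gas phase.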